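What is the barrier of the step `C/[C:1](O)=[C:8](/O)N[CH:6]=[O:4]>>C[C:1]1(O)[O:4][CH:6]2N[C:8]21O` in two kinds of calculation, where does the step stand among its class, and what is to be allowed for on a next step? A methyl group and a hydroxyl group sit on C1 of `C/[C:1](O)=[C:8](/O)N[CH:6]=[O:4]`, a hydroxyl group and a nitrogen sit on C8, and that nitrogen, which carries one hydrogen, joins C8 to the formyl group of C6 and O4. Sorted by what happens to the bonds, this step stands with steps that start from one molecule, from a public data set, recomputed alike, in which likewise a carbon-carbon bond forms, a carbon-oxygen bond forms, a carbon-carbon double bond becomes a single bond and a carbon-oxygen double bond becomes a single bond. Membership goes by the changing bonds and by which of them share an atom, not by what else the molecule bears; the largest member has 9 non-hydrogen atoms. The reactant is an open-chain enediol, and its nitrogen and formyl group form a secondary amide. C8-C6 forms and C1-O4 forms, each new bond joining a carbon of the enediol to an atom of the formyl group. C8-C1 drops to a single bond, and C6-O4 drops to a single bond. At the saddle point the reacting atoms C1, C8, C6 and O4 form a ring of four atoms. The product `C[C:1]1(O)[O:4][CH:6]2N[C:8]21O` is bicyclic: a four-membered ring of C1, O4, C6 and C8 and a three-membered ring of C6, C8 and the nitrogen share the C8-C6 bond. C1 now bears O4 beside its methyl and hydroxyl groups, C8 bears C6 beside its hydroxyl group and nitrogen, and C6 bears the nitrogen, O4, C8 and one hydrogen. The geometries come from B3LYP-D3(BJ)/def2-SVP; the barriers, electronic energies in the gas phase, count from the minimum at the reactant end of the path. 78.8 kcal/mol at M06-2X/def2-TZVP, 77.1 kcal/mol at ωB97M-V/def2-TZVP: this step's barrier moves by -1.7 kcal/mol between the two. Among the 118 steps of its class computed alike the median move is -1.8 kcal/mol; between -2.7 kcal/mol and -0.7 kcal/mol lie eight of ten: this step lies inside that span. The barrier at ωB97M-V/def2-TZVP of a next step computed alike is estimated by its barrier at M06-2X/def2-TZVP with the class's median added, give or take 1.1 kcal/mol: the sum lay that near in eight of ten or more of the steps counted. If nothing is added, this step's barrier at M06-2X/def2-TZVP is 1.7 kcal/mol off the one at ωB97M-V/def2-TZVP; once the median is added the distance is 0.1 kcal/mol (the sum: 77.0 kcal/mol): within the allowance. This step is one of the 118 steps counted.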